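How high is the barrier of the step `C(N)C[N:8](CCNc1cc2c(cc1)c(cc(o2)=O)C)CCN.C[CH2:2][Br:3]>>c12cc(NCC[N+:8](CCN)(CCN)[CH2:2]C)ccc2c(C)cc(o1)=O.[Br-:3]`, and which number does that phrase mean?

N8 is a tertiary amine nitrogen bearing three two-carbon chains: two of them end in primary amino groups, and the third ends in a secondary amine nitrogen attached to the fused ring system. C2 is a methylene carbon that carries a methyl group and Br3. In the product N8 carries four carbon groups and a formal positive charge, and Br3 stands alone as bromide. N8-C2 forms and C2-Br3 breaks.

The drawing shows a displacement of halide from an alkyl halide by a tertiary amine.

Three questions are open. How high does the saddle point stand? What does a change in the kind of energy do to that height? From where is the height counted?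

Barriers start from the isolated molecules, in gas-phase electronic energy, if nothing else is said. Both geometries and energies come from OrbMol v2, which is a neural network potential.

For the first question, the calculation finds a barrier of 25.2 kcal/mol in electronic energy above the separated molecules. One starting conformer stands behind the barrier.

The next kind of energy on hand is free energy. In the treatment of low modes after Grimme, the entropy of each vibration lies between that of a harmonic oscillator and that of a free rotor, the softer the vibration the closer to the rotor, while zero-point energy and enthalpy stay harmonic. With this treatment the same saddle point carries a barrier of 40.4 kcal/mol in free energy (low modes after Grimme, 298 K, 1 atm) above the isolated molecules. The barrier from the isolated molecules grows by 15.2 kcal/mol when free energy is used instead of electronic energy.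

Does the count begin at the separate molecules, or at the pair that the two partners form? Two zeros are available for this step. The second zero gives a barrier of 30.0 kcal/mol in electronic energy above the complex of the two partners. Counting from the partners' complex instead of the isolated molecules adds 4.8 kcal/mol to the electronic barrier. In free energy the second zero gives a barrier of 32.3 kcal/mol in free energy above the complex of the two partners. The potential imitates ωB97M-V with def2-TZVPD.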